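In `CC[C:5](=[O:2])/[C:6](c1ccco1)=[C:7](/C)[O:1][SiH3:4]>>CC/[C:5]([O:2][SiH3:4])=[C:6](\c1ccco1)[C:7](C)=[O:1]`, the O2-Si4 bond has to be made and the O1-Si4 bond has to be broken. The step drawn here, read from left to right, is a 1,5-shift of a silyl group between the two oxygens of a silyl enol ether of a 1,3-dicarbonyl compound.

The reactant `CC[C:5](=[O:2])/[C:6](=[C:7](/C)[O:1][SiH3:4])c1ccco1` is built on a chain of three carbons, C5, C6 and C7, with an oxygen at each end of the chain. C5 is a ketone carbon: it carries an ethyl group and is doubly bonded to O2. C6 is the middle carbon, singly bonded to C5 and doubly bonded to C7, and it carries a furan ring, attached through the ring carbon next to the furan oxygen. C7 carries a methyl group and O1. O1 carries the silyl group, whose silicon, Si4, bears three hydrogens. As drawn, the double bond between C6 and C7 has O1 on the same side as C5, and the methyl group on the same side as the furan ring.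

In the product `CC/[C:5]([O:2][SiH3:4])=[C:6](/[C:7](C)=[O:1])c1ccco1`, Si4 sits on O2 through the new O2-Si4 bond, and O1 has lost its silicon. C7-O1 rises to a double bond, and C6-C7 drops to a single bond, which makes C7 a ketone carbon bearing its methyl group. C5-C6 rises to a double bond, and O2-C5 drops to a single bond, which leaves C5 bearing the ethyl group and the silyloxy oxygen. C6 now bears the furan ring and the acetyl group. As drawn, O2 lies on the same side of the new double bond as C7. The two ends of the chain carry different groups, ethyl at C5 and methyl at C7, and the product is a distinct compound from the reactant.

Geometries from B3LYP-D3(BJ)/def2-SVP; on them electronic energies in the gas phase, barriers from the reactant at its lowest located minimum. This step's barrier is 4.3 kcal/mol at B3LYP-D3(BJ)/def2-SVP and 4.2 kcal/mol at B3LYP-D3(BJ)/def2-TZVP: it moves by -0.1 kcal/mol. For that change the class's median is +0.7 kcal/mol over 96 steps computed alike; eight of ten lie between +0.2 kcal/mol and +1.4 kcal/mol; this step lies under the lower end of that span. What to allow for on a next step of this class computed alike: 0.7 kcal/mol around the barrier at B3LYP-D3(BJ)/def2-SVP with the class's median added, as in eight of ten or more of these steps. This step's own sum, 5.0 kcal/mol, misses its barrier at B3LYP-D3(BJ)/def2-TZVP by 0.8 kcal/mol: more than the allowance; with nothing added the two barriers lie 0.1 kcal/mol apart; this step is one of the 96 steps counted.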